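Look at this reaction with me: `Fc1cccc([C:7]#[N+:8][O-:6])c1.C[C:9]#[CH:2]>>C[c:9]1[c:7](-c2cccc(F)c2)[n:8][o:6][cH:2]1`. The forecaster thought of a new ring built from a dipole and a triple bond. As drawn, from left to right, this step is a 1,3-dipolar cycloaddition of a nitrile oxide to an alkyne. Partner A is `[O-:6][N+:8]#[C:7]c1cccc(F)c1`, which bears O6, C7 and N8, and partner B is `[CH:2]#[C:9]C`, which bears C2 and C9.

Read the drawing before you reason. C7 carries the fluorinated benzene ring and is bonded to N8, which is bonded to O6. C9 carries the methyl group, and C2 is the terminal alkyne carbon with its hydrogen. Two new bonds must form, C7-C9 and O6-C2, and the product has a ring of five atoms, with O6 joined to N8 and C2.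

Now put yourself in the forecaster's place, with the structures and no computer. What should the climb look like? The forecaster reasoned that the linear alkyne would have to bend, and that this distortion would weigh on the barrier. What about the two new bonds? The forecaster judged C7 to be the more strongly interacting end of the dipole. It reasoned that the oxygen bond would be the weaker one, so the carbon-carbon distance should be the shorter at the transition state. And where on the path should that transition state lie? The forecaster reasoned that a strongly exothermic step would reach it early, with both new bonds still long and the alkyne only slightly bent.

So open the optimised saddle point and look at the distances. The calculation has C7-C9 measuring 2.23 Å at the transition state, with C7-C9 measuring 1.44 Å at the product end of the path. The blind forecast of 2.20 Å for C7-C9 at the transition state proved 0.03 Å too short, which counts as a hit. Turn to the carbon-oxygen side. The same structure has O6-C2 measuring 2.27 Å, with O6-C2 measuring 1.34 Å at the product end of the path. The blind forecast of 2.50 Å for O6-C2 at the transition state proved 0.23 Å too long.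

How far have the bonds come by then? The bond orders are of Wiberg's kind, in the IAO basis and the charges are IAO charges, at B3LYP-D3(BJ)/def2-SVP. Here the calculation finds a C7-C9 bond order of 0.26 at the transition state and an O6-C2 bond order of 0.23. Inside the partners, the same point carries an N8-O6 bond order of 1.41, a C7-N8 bond order of 2.09 and a C9-C2 bond order of 2.58. C7-C9 stands at 22% of its change in bond order, and O6-C2 stands at 20% of its change in bond order. The two forming bonds have made 21% of their change in bond order on average. The blind forecast that the transition state would be early holds: the transition state is early. Along the path the bonds change in one stage.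

Now to energy, and one convention: what follows is electronic energy at ωB97X-D/def2-TZVP on geometries from B3LYP-D3(BJ)/def2-SVP in the gas phase, with each barrier counted from the separated molecules, wherever nothing else is named. Across the whole step, the calculation arrives at a -78.9 kcal/mol reaction energy in electronic energy between the separate, relaxed molecules of the two sides at ωB97X-D/def2-TZVP//B3LYP-D3(BJ)/def2-SVP in the gas phase. What about the orbitals of the partners? The gap from the HOMO of partner A to the LUMO of partner B at B3LYP-D3(BJ)/def2-SVP, 8.0 eV, is larger than the gap from the HOMO of partner B to the LUMO of partner A at B3LYP-D3(BJ)/def2-SVP, 5.5 eV. And what does it take to bring each partner to its shape at the saddle point? The electronic distortion energy of partner B at B3LYP-D3(BJ)/def2-SVP in the gas phase, 7.1 kcal/mol, is smaller than that of partner A, 19.6 kcal/mol. The 19.6 kcal/mol of electronic energy to distort partner A, the 7.1 kcal/mol of electronic energy to distort partner B and the electronic interaction energy of -13.5 kcal/mol between them add up to the barrier of 13.2 kcal/mol in electronic energy above the separated molecules at B3LYP-D3(BJ)/def2-SVP in the gas phase. Finally, how high is the barrier? The barrier in electronic energy above the separated molecules in the gas phase, always with the saddle point and the minima on both sides as optimised at B3LYP-D3(BJ)/def2-SVP, comes to 13.2 kcal/mol at B3LYP-D3(BJ)/def2-SVP, 20.3 kcal/mol at M06-2X/def2-TZVP, 16.8 kcal/mol at ωB97M-V/def2-TZVP, 16.5 kcal/mol at ωB97X-D/def2-SVP and 19.0 kcal/mol at ωB97X-D/def2-TZVP. The blind forecast of 15.0 kcal/mol for the barrier in electronic energy above the separated molecules at ωB97X-D/def2-TZVP//B3LYP-D3(BJ)/def2-SVP in the gas phase proved 4.0 kcal/mol too low.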